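`CC(=O)[CH2:7][O:9][N:6](C)C`

Start with the carbon that reacts, C7: as drawn, it is a methylene group with a ketone carbonyl carbon on one side and an oxygen, O9, on the other. Here is the step as you find it on the board: `CC(=O)[CH2:7][O:9][N:6](C)C>>CC(=O)[CH2:7][N+:6](C)(C)[O-:9]`. A class here gathers steps in which the same bonds change; in this step a carbon-nitrogen bond forms and a carbon-oxygen bond breaks; its fellow members are steps that start from one molecule, from two public data sets, recomputed here. Membership goes by the changing bonds and by which of them share an atom, not by what else the molecule bears; the largest member has 10 non-hydrogen atoms.

What is the reactant, then? You have one neutral open-chain molecule, a ketone with a methyl group on one side of its carbonyl carbon and C7 on the other. O9 is bonded to two atoms, C7 and N6. And what sits on N6? Two methyl groups and O9, which makes three groups on an uncharged nitrogen. Which bonds change? C7-O9 breaks and C7-N6 forms, and C7 is the atom that the two changing bonds share. What is new in the product? It is an amine oxide: C7 now bears N6 in place of O9, and N6 bears four groups, the two methyl groups, C7 and O9, with a formal positive charge. O9 has N6 as its one bonded partner and carries a formal negative charge.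

Measured from the minimum at the reactant end of the path, the two barriers share one level, B3LYP-D3(BJ)/def2-SVP in the gas phase, which also gave geometries and harmonic frequencies; in this class one molecule passes through the saddle point. At absolute zero the vibrations still hold energy, the zero-point energy; its change up to the saddle point corrects the electronic barrier. This step's barrier is 73.3 kcal/mol in electronic energy and 71.7 kcal/mol with zero-point energy: a correction of -1.6 kcal/mol. Over 111 counted steps of the class: a median correction of -1.9 kcal/mol, -2.2 kcal/mol to -1.4 kcal/mol for four in five; this step's correction lies inside that range. On a further step of the class take 1.9 kcal/mol off the electronic barrier and keep a margin of 0.5 kcal/mol: that held in at least four of five counted steps. Here: 71.4 kcal/mol with the median correction, 71.7 kcal/mol by the calculation: 0.3 kcal/mol apart, inside the margin.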